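`O=[C:5]1[NH:6][C@H:8](O)[CH2:4]1`

What correction do I apply to the barrier of a step in which a small ring comes apart into two molecules, and what margin do I keep?

The bonds change in a ring of four reacting atoms at the saddle point: C4, C5, N6 and C8. Here is the reaction as drawn: `O=[C:5]1[NH:6][C@H:8](O)[CH2:4]1>>O[CH:8]=[CH2:4].O=[C:5]=[NH:6]`. Sorted by what happens to the bonds, this step stands with steps that start from one molecule, from two public data sets, recomputed at one level, in which likewise a carbon-carbon bond breaks, a carbon-nitrogen bond breaks, a carbon-carbon single bond becomes a double bond and a carbon-nitrogen single bond becomes a double bond. For the class it counts which bonds change and which of them share an atom, nothing else in the molecule; no member has more than 9 non-hydrogen atoms.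

The reactant, `O=[C:5]1[CH2:4][C@@H:8](O)[NH:6]1`, is a four-membered cyclic amide. Its ring runs from the carbonyl carbon C5 to the nitrogen N6, on to C8 and C4, and back to C5. C5 bears the carbonyl oxygen, and N6 bears one hydrogen. C8 bears a hydroxyl group and one hydrogen and is a stereocentre as drawn; C4 is a methylene carbon with two hydrogens. Two bonds break in this step, C4-C5 and C8-N6, and they share no atom. Two molecules result. In `[CH2:4]=[CH:8]O`, vinyl alcohol, C8-C4 rises to a double bond, and C8 bears the hydroxyl group. In `[NH:6]=[C:5]=O`, isocyanic acid, N6-C5 rises to a double bond, and C5 bears two double bonds, one to N6 and one to oxygen.

The two barriers are taken from the minimum at the reactant end of the path; one level serves throughout, B3LYP-D3(BJ)/def2-SVP, for geometries and harmonic frequencies too; free energies are for an ideal gas at 1 atm, 298.15 K; in this class one molecule passes through the saddle point. A Gibbs free energy of activation adds to the electronic barrier the changes in zero-point energy, thermal enthalpy and, times minus the temperature, entropy. For this step the calculation gives 41.4 kcal/mol in electronic energy and 38.9 kcal/mol in free energy: its correction is -2.5 kcal/mol. A lone molecule gives up neither its translation nor much of its rotation on the way up, so the entropy term stays small: -0.7 kcal/mol. The class is counted over 77 steps: their median correction is -3.5 kcal/mol, and four in five of them fall between -4.7 kcal/mol and -2.2 kcal/mol; the step told here lies inside that range. To estimate a further step of this class, take 3.5 kcal/mol off its electronic barrier and expect to be within 1.3 kcal/mol, as for at least four in five counted steps. What the median correction gives here, 37.9 kcal/mol, misses the computed 38.9 kcal/mol by 1.0 kcal/mol: inside the margin.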